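Question: for the step `C[C:3](C)=[CH:6]N.C[CH2:8][CH:2]=O>>C[C:3](C)([C@H:6](N)[CH:2]=O)[CH2:8]C`, what happens at the labelled atoms, and what barrier does the calculation give for it?

Answer: two bonds have to be made: C8-C3 forms and C2-C6 forms. One bond has to be broken: C8-C2 breaks. The double bond of the enamine changes as well: C3-C6 drops to a single bond. What is called its class here: steps of two public data sets, computed anew, whose bonds form, break and change in order between the same elements and in the same pattern as this one's.

The enamine `C[C:3](C)=[CH:6]N` has its double bond between C3 and C6. C3 carries two methyl groups. C6 carries one hydrogen and an amino group. The aldehyde `C[CH2:8][CH:2]=O` is propanal. C2 is its aldehyde carbon, bearing one hydrogen and a doubly bonded oxygen. C8 is the methylene carbon bonded to C2, and it carries the terminal methyl group. The reacting atoms are therefore four carbons, the two of the enamine double bond and the two of the aldehyde's carbon-carbon bond that breaks. At the saddle point, C2, C3, C6 and C8 form a ring of four atoms.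

The new bonds of the product `C[CH2:8][C:3](C)(C)[C@H:6](N)[CH:2]=O` are C8-C3 and C2-C6. C3 now bears an ethyl group through C8, beside its two methyl groups and C6. C6 now bears a formyl group through C2, beside its amino group and its hydrogen, and it is drawn as a stereocentre with one defined configuration. C2 keeps its hydrogen and its doubly bonded oxygen.

Gas phase, electronic energies, barriers from the separated molecules; the geometries come from B3LYP-D3(BJ)/def2-SVP. This step's barrier reads 63.4 kcal/mol at M06-2X/def2-TZVP and 63.0 kcal/mol at ωB97M-V/def2-TZVP, a move by -0.4 kcal/mol. Among the 189 steps of its class computed alike the median move is +0.1 kcal/mol; between -1.0 kcal/mol and +1.5 kcal/mol lie eight of ten: this step lies inside that span. A small median move, +0.1 kcal/mol: what counts on a next step of this class computed alike is the allowance, 1.4 kcal/mol around the barrier at M06-2X/def2-TZVP with the median added: it held in eight of ten or more of these steps. For this step the sum is 63.5 kcal/mol and the barrier at ωB97M-V/def2-TZVP 63.0 kcal/mol: 0.5 kcal/mol apart, within the allowance; with nothing added the two barriers lie 0.4 kcal/mol apart; this step is itself among the 189 steps counted.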